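`Cl/[CH:7]=[CH:1]/[CH:4]=[CH2:8].O=C1CC[CH:2]=[C:9]1Br>>O=C1CC[C@H:2]2[CH2:8][CH:4]=[CH:1][C@H:7](Cl)[C@@:9]12Br`

`Cl/[CH:7]=[CH:1]/[CH:4]=[CH2:8].C[C:9]1=[CH:2]CCC1=O>>C[C@:9]12C(=O)CC[C@H:2]1[CH2:8][CH:4]=[CH:1][C@@H:7]2Cl`

The two reactions shown share their class: either one, taken from left to right as drawn, is a Diels-Alder reaction.

Notes to self: there is one change between the two drawings, the group on C9. The bromo member has a bromine atom there, the methyl member a methyl group. Left-hand side, in each member: two separate molecules. One is the open-chain diene, with the carbons in the row C7, C1, C4, C8, chlorine on C7, and double bonds C7-C1 and C4-C8. The other is a five-membered ring ketone whose ring double bond is C2-C9, with C9 bonded to the carbonyl carbon. Right-hand side, in each member: one molecule with two rings sharing the C2-C9 bond, the five-membered ring and a new six-membered ring of C2, C8, C4, C1, C7 and C9. The bond changes are the same for both members. C8-C2 forms, and C7-C9 forms. C1-C7, C8-C4 and C2-C9 each drop to a single bond. C4-C1 rises to a double bond. The changed group sits on C9 on both sides, directly on an atom whose bonds change: on the left at one end of the ring double bond, on the right on a ring-fusion carbon that also bears the new bond to C7.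

Lower means further towards the negative; at 1.0 kcal/mol or less apart, two reaction energies are too close to call; the four reaction energies are electronic energies, computed for the gas phase; the four numbers rest on the structures optimised at B3LYP-D3(BJ)/def2-SVP; a reaction energy is, for both members, the difference between the separate, relaxed molecules of the two sides, left-hand side subtracted from right-hand side.

For the reaction energy at M06-2X/def2-TZVP the calculation returns -38.3 kcal/mol for the bromo member and -35.2 kcal/mol for the methyl member: the bromo member is lower in reaction energy by 3.1 kcal/mol.

At ωB97M-V/def2-TZVP, -41.7 kcal/mol is computed as the reaction energy of the bromo member, -38.1 kcal/mol as that of the methyl member; the bromo member's reaction energy is the lower of the two, by 3.6 kcal/mol.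

Subtracting the bromo member's reaction energy from the methyl member's gives the energy of a formal exchange: the methyl member's reaction forwards, the bromo member's backwards.

On going from M06-2X/def2-TZVP to ωB97M-V/def2-TZVP the reaction energy of the bromo member shifts by -3.4 kcal/mol, the one of the methyl member by -2.9 kcal/mol; that takes the difference from +3.1 kcal/mol to +3.6 kcal/mol: a change of 0.5 kcal/mol.

The count for this class covers 3,579 pairs built from 3,823 reactions: a reaction energy shifts by 2.6 kcal/mol in the median, a difference by 0.2 kcal/mol (sizes only); eight in ten differences change by 0.4 kcal/mol at most; of 2,149 pairs with a lower member at M06-2X/def2-TZVP, that member is still the lower at ωB97M-V/def2-TZVP in 2,058, the other one in none, and the call is too close in 91; that count includes this pair.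

If a further pair from the class is to be judged, carry the difference at M06-2X/def2-TZVP over unchanged; eight times out of ten the difference at ωB97M-V/def2-TZVP lies within 0.4 kcal/mol of that; the lower member stays the lower in 2,058 of 2,149 pairs that can be ranked; single reaction energies are shifted at least twice as much, 2.6 kcal/mol against 0.2 kcal/mol in the median; the 0.4 kcal/mol reflects how the differences scatter, not how accurate either level is.

This pair's own difference changes by 0.5 kcal/mol between the two settings, outside the rule's 0.4 kcal/mol; the bromo member stays the lower member, at M06-2X/def2-TZVP and at ωB97M-V/def2-TZVP.

How often such an estimate holds was counted on some computed cases of the class; for further cases it may hold less often.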